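`c1ccc([S@@:6]([CH2:7][CH:4]=[CH2:8])=[O:3])cc1`

Let us take this one slowly, you and I, starting from the drawing. Look at the ring of five atoms in which everything happens: S6, O3, C8, C4 and C7. In the reactant `c1ccc([S@@:6]([CH2:7][CH:4]=[CH2:8])=[O:3])cc1` four of the five links of that ring are already there. S6 carries O3 through the sulfur-oxygen double bond, S6 holds the methylene carbon C7, C7 is joined to C4, and C4 is doubly bonded to the terminal carbon C8. What is missing? Only the link from O3 to C8. The product `c1ccc([S:6][O:3][CH2:8][CH:4]=[CH2:7])cc1` has it.

So read off the changes. C8-O3 forms. C7-S6 breaks. C4-C7 rises to a double bond, C8-C4 drops to a single bond, and S6-O3 drops to a single bond. The allyl group has turned end for end: it was held at C7 by sulfur, and it ends held at C8 by oxygen. The phenyl ring stays on S6 throughout and takes no part in the list.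

That leaves you with three questions. Where on the path does the transition state lie? How high is it? And do the sulfur-carbon bond and the carbon-oxygen bond change hand in hand, or one after the other?

Two conventions, then we walk. For the bonds, bond orders are Wiberg bond orders in the IAO basis. For the energies, barriers are counted from the minimum at the reactant end of the path; unless something else is named they are given in electronic energy, in the gas phase, at B3LYP-D3(BJ)/def2-SVP.

Now go to the middle of the path and keep your eyes on the two ends of the allyl group, C7 at sulfur and C8 at oxygen. The calculation finds that at 51% of the stretch of the path in which the bonds change the electronic energy at B3LYP-D3(BJ)/def2-SVP in the gas phase is 11.5 kcal/mol above the minimum at the reactant end of the path, with C8-O3 at 2.12 Å (bond order 0.33), C7-S6 at 2.48 Å (0.34). Where is the saddle point itself? By the calculation, the transition state lies at 52% of the stretch of the path in which the bonds change.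

How high is the climb, then? The calculation gives an 11.6 kcal/mol barrier in electronic energy above the minimum at the reactant end of the path at B3LYP-D3(BJ)/def2-SVP in the gas phase. On the same geometries, the second method gives a 24.0 kcal/mol barrier in electronic energy above the minimum at the reactant end of the path at ωB97M-V/def2-TZVP//B3LYP-D3(BJ)/def2-SVP in the gas phase. Keep both numbers in your notes, each with its method beside it.

What of the sequence? Here the calculation is plain: along the path C7-S6 changes before C8-O3.

Now walk on to the product end. What do you look at there? The same two contacts again: how close O3 now stands to C8, and what remains between C7 and S6. The calculation finds that at 98% of the stretch of the path in which the bonds change the electronic energy at B3LYP-D3(BJ)/def2-SVP in the gas phase is -1.9 kcal/mol above the minimum at the reactant end of the path, with C8-O3 at 1.49 Å (bond order 0.88), C7-S6 at 2.87 Å (0.04).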